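In `N#CC[C:2]#[N+:9][S-:7].C/[CH:8]=[N:5]/C>>C[C@H:8]1[S:7][N:9]=[C:2](CC#N)[N:5]1C`, a cyanomethyl group sits on C2 of one reactant, and the other reactant has one methyl group on C8 and one on N5. As drawn, from left to right, this step is a 1,3-dipolar cycloaddition of a nitrile sulfide to an imine. The nitrile sulfide `N#CC[C:2]#[N+:9][S-:7]` is drawn with a formal positive charge on N9 and a formal negative charge on S7. Its reacting ends are C2 and S7, with N9 between them. The imine `C/[CH:8]=[N:5]/C` has its double bond between C8 and N5, which are its two reacting atoms, and C8 also bears one hydrogen. The right-hand side holds a single molecule, `C[C@H:8]1[S:7][N:9]=[C:2](CC#N)[N:5]1C`, a five-membered ring of one sulfur, two nitrogen and two carbon atoms, drawn with no formal charge. Two bonds form: C2-N5 joins the carbon end of the nitrile sulfide to the imine nitrogen, and S7-C8 joins its sulfur end to the imine carbon. No atom pair bonded on the left is parted on the right. N5-C8 drops to a single bond. C2-N9, a triple bond on the left, stands as a double bond on the right. N9 is the one ring atom that takes part in neither new bond. C8 is a stereocentre in the product, drawn in one configuration.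

Both reaction energies are differences between the separate, relaxed molecules of the two sides, product side less reactant side; throughout this class two molecules become one; the level is B3LYP-D3(BJ)/def2-SVP in the gas phase, for geometries and harmonic frequencies too. This step has an electronic reaction energy of -48.4 kcal/mol; with zero-point energy it stands at -44.0 kcal/mol: a correction of +4.4 kcal/mol. The correction is a change in zero-point energy, the energy that every vibration keeps even at absolute zero: one molecule made from two has more vibrations than the two had together. Class aside, over 22,029 computed steps in which two molecules become one, none larger than 28 non-hydrogen atoms, the median of the corrections is +4.5 kcal/mol and four in five fall between +3.4 kcal/mol and +5.6 kcal/mol; where no class is known, add 4.5 kcal/mol to the electronic reaction energy and keep a margin of 1.1 kcal/mol. That count is mostly of cycloadditions, though, and a whole class of any kind can lie outside its margin. In this one class 69 steps are counted: median correction +3.9 kcal/mol, four fifths of them between +3.4 kcal/mol and +4.7 kcal/mol; this step lies inside that range. The reaction energy with zero-point energy of a further step of this class is estimated by its electronic reaction energy plus 3.9 kcal/mol, the margin being 0.8 kcal/mol (how far that range reaches from its median); what the margin covers is the correction's spread, not the error of a reaction energy. On this step, by the count of molecules alone, -48.4 kcal/mol plus 4.5 kcal/mol gives -43.9 kcal/mol, 0.1 kcal/mol from the computed -44.0 kcal/mol: inside the count's margin of 1.1 kcal/mol. Worked with the class's median, -48.4 kcal/mol plus 3.9 kcal/mol comes to -44.5 kcal/mol, 0.5 kcal/mol from the computed -44.0 kcal/mol, inside the class's margin of 0.8 kcal/mol; the nearer estimate is the coarser one.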